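`CC1(C)CC(=O)c2c(C)[n:2][n:3](-[c:9]3[c:5](c(C)cc[cH:8]3)[CH3:6])[c:7]2[CH2:1]1`

Both sides of this step keep the same atoms and the same bonds: a five-membered diazole ring, fused to a six-membered ketone ring, is joined by its N3 to C9 of a benzene ring. We put it on the board: `CC1(C)CC(=O)c2c(C)[n:2][n:3](-[c:9]3[c:5](c(C)cc[cH:8]3)[CH3:6])[c:7]2[CH2:1]1`. We read the moving part as the N3-C9 bond. The step is a biaryl-type turn through the plane. Next to the axis, C7 belongs to a fused ring, N2 is bare, C5 bears a methyl group and C8 bears a hydrogen. The origin of energies and geometries is the neural network potential OrbMol v2.

The forecaster saw that each ring had one bulky flank and one light flank. The passage in question paired bulky with light, which the forecaster took as the easier of the two ways through, with the ortho methyl group beside the N2 lone pair and H8 pressing against the methylene group holding H1. The forecaster reckoned that the methyl group against the lone pair cost little, though the neighbouring methyl group on the benzene ring buttressed it and kept it from bending away freely. The main cost, in the forecaster's view, was H8 against H1, softened as the wide outer angles of the five-membered ring splayed the methylene group away from the aryl group, while conjugation between the flat rings offset a little of the strain. That reasoning led the forecaster to a middling barrier, well below that of the opposite passage, where the methyl group met the methylene group. For the start, the forecaster pictured the rings as strongly twisted but short of perpendicular, as the ortho methyl and the methylene pushed towards a large angle while weak conjugation pulled back.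

Now we walk through the calculated turn. At the saddle point C7 faces C8 and N2 faces C5. A second flat form, C7 beside C5, was left out. The twist of one ring against the other goes from about 65° before the turn to 5° at the saddle point and to about 70° after the turn. The dihedral angle C7-N3-C9-C5 measures -174° at the saddle. N3-C9 is 1.43 Å before the turn, 1.44 Å at the transition state and 1.43 Å after the turn. The angle N2-N3-C9 moves from 121° through 118° at the saddle point to 120°. Where C7 passes C8, the nearest approach is H1···H8 at 1.82 Å. On the edge where N2 faces C5, the closest contact at the saddle point is N2···H6 at 2.37 Å. Barriers start from the starting minimum, as gas-phase electronic energy. We find an 11.4 kcal/mol barrier for this turn. The path started from a single initial conformer. The end lies at 0.3 kcal/mol against the start, which counts as level. The potential imitates ωB97M-V with def2-TZVPD. We set the forecast beside these results. For the barrier the forecast stood at 6.0 kcal/mol, 5.4 kcal/mol too low, and for the twist at the start the guess was 68°, about 3° too wide.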